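`C[c:3]1[n:1][n:10][cH:9][n:4][n:6]1.C[CH:8]=[CH2:11]>>C[C@:3]12[N:1]=[N:10][C@H:9]([N:4]=[N:6]1)[CH2:11][C@@H:8]2C`

`C[c:3]1[n:1][n:10][cH:9][n:4][n:6]1.CS[CH:8]=[CH2:11]>>CS[C@H:8]1[C@:3]2(C)[N:1]=[N:10][C@@H:9]([N:4]=[N:6]2)[CH2:11]1`

The two reactions shown share their class: either one, taken from left to right as drawn, is a Diels-Alder reaction of an azine with an alkene or allene.

The single change between the two structures is the group on C8: a methyl group in the methyl member, a methylthio group in the methylthio member. On the left-hand side of each reaction stand two molecules. One, the same in both members, is a six-membered ring of four nitrogen atoms and two carbon atoms, C3 and C9, with a methyl group on C3 and hydrogen on C9. The other is an alkene whose double bond joins C8 to the methylene end C11. On the right-hand side of each reaction stands one bicyclic molecule. It has two bonds that the left-hand side lacks, C3-C8 and C9-C11. No bond between the labelled atoms is gone, but C8-C11 drops to a single bond. In the ring, C3-N1, C3-N6, N10-C9 and N4-C9 drop to single bonds, while N1-N10 and N6-N4 rise to double bonds. C3 and C9 become bridgeheads, joined by three bridges of two atoms each: N1-N10, N6-N4 and C8-C11. The changed group sits directly on C8, an atom whose bonds change, on both sides: on the left on a carbon of the alkene double bond, on the right on a ring carbon bonded to C3 and C11.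

Lower means further towards the negative; at 1.0 kcal/mol or less apart, two reaction energies are too close to call; either member's reaction energy is a difference between the separate, relaxed molecules of the two sides: right-hand side less left-hand side; neither kind of energy has structures of its own: structures and harmonic frequencies are those of B3LYP-D3(BJ)/def2-SVP; the four reaction energies are computed at B3LYP-D3(BJ)/def2-SVP for the gas phase; free energy is meant at 298.15 K, with each molecule as an ideal gas at 1 atm; two molecules end as one in both reactions: translation and rotation are given up for vibration, a loss of entropy that the free energy counts and the electronic energy does not. The methyl member has a reaction energy of -22.6 kcal/mol in electronic energy, the methylthio member one of -20.8 kcal/mol, so that the methyl member lies 1.8 kcal/mol lower. Taken in free energy, the reaction energy is -3.0 kcal/mol in the methyl member's case and -0.8 kcal/mol in the methylthio member's: a difference of 2.2 kcal/mol, and the methyl member lies lower. Run the methylthio member's reaction forwards and the methyl member's backwards, on paper: the energy of that exchange is the methylthio member's reaction energy less the methyl member's. Between electronic energy and free energy the shifts in reaction energy are +19.6 kcal/mol for the methyl member, +20.0 kcal/mol for the methylthio member; the difference between the two changes by 0.4 kcal/mol, from +1.8 kcal/mol to +2.2 kcal/mol. For this class the count runs over 319 pairs, which draw on 277 reactions: by size, reaction energies shift by 18.9 kcal/mol in the median and differences change by 0.6 kcal/mol; eight in ten differences change by no more than 1.1 kcal/mol; a lower member can be named in electronic energy in 233 pairs: in free energy the same member is lower in 213, the other in none, and the call is too close in 20; the pairs counted for the class include this pair. If a pair is a new one of this class, carry the difference in electronic energy over unchanged; eight times out of ten the difference in free energy lies within 1.1 kcal/mol of that; the ranking is kept in 213 of 233 ranked pairs; one reaction energy alone shifts by 18.9 kcal/mol in the median, at least double the 0.6 kcal/mol of a difference; agreement between the two settings is counted; the accuracy of the harmonic treatment is a separate matter. This pair: a change of 0.4 kcal/mol in the difference, within the 1.1 kcal/mol that covers eight pairs in ten; in electronic energy as in free energy, the lower reaction energy belongs to the methyl member.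

How often such an estimate holds was counted on some computed cases of the class; for further cases it may hold less often.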